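The forecaster could see the drawn structures, the list of bonds that change and the method to be used. It could see no length, no bond order and no energy. The reactant is `O=C1[CH2:1][O:9]CO1`, a five-membered ring with a carbonyl group, two ring oxygens and two methylene groups. The methylene carbon that matters is C1, which sits between the carbonyl carbon and the ring oxygen O9 and bears H1a and H1b. In the products both hydrogens are gone from C1: C1-H1a breaks, C1-H1b breaks, and H1a-H1b forms. The ring that remains is drawn as `[O-]C1=[C:1]=[O+:9]CO1`, with a positive formal charge on O9 and a negative one on the exocyclic oxygen. At the saddle point the reacting atoms C1, H1a and H1b form a ring of three atoms.

From these drawings the forecaster reasoned that C1 would be left as a two-coordinate carbon. It reasoned that O9 would lend a lone pair on one side and that the carbonyl group would take up electron density on the other. The forecaster thought this support on both sides should make the step possible at all. It expected the step to cost a great deal of energy all the same, because two hydrogens would be stripped from a saturated carbon. The forecaster argued that the ring would be forced toward a cumulated arrangement at C1, and it argued that separating charge should be costly without a surrounding medium. The barrier was therefore expected to lie above what ordinary polar or pericyclic steps need.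

On geometry, the forecaster pictured an uneven transition state. It expected H1a to stay close to C1 with only a slight stretch of its bond. H1b was expected to have swung out toward H1a, so that C1-H1b would be the longer of the two distances. The forecaster reasoned that the step would be endothermic and that the new electron arrangement around C1 should be developed before the hydrogens depart. It concluded that the transition state would be late.

The data set of Grambow, Pattanaik and Green gives the saddle point and the energies at ωB97X-D3/def2-TZVP: electronic energies in the gas phase, each side as the set optimised it, the molecules of a side together as one complex. Ours, at B3LYP-D3(BJ)/def2-SVP on the set's geometries, are the bond orders (Wiberg, IAO basis), the IAO charges and any energy named at that level. The set checked that the motion of the imaginary mode fits the bonds that change, and it reports no path followed down from the saddle point.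

I take the geometry of the three-atom ring at the saddle point as the opening question. In the reactant the two bonds from carbon to hydrogen look alike, with C1-H1a measuring 1.10 Å in the reactant and C1-H1b measuring 1.09 Å. The optimised saddle point has C1-H1a measuring 1.80 Å at the transition state. The forecast of 1.22 Å for C1-H1a was 0.58 Å too short. The other hydrogen comes next, and the computed structure shows C1-H1b measuring 1.37 Å. For this second distance, the forecast of 1.70 Å for C1-H1b was 0.33 Å too long. Set side by side, C1-H1b at the transition state, 1.37 Å, is shorter than C1-H1a, 1.80 Å. Between the two hydrogens the same structure has H1a-H1b measuring 0.85 Å at the transition state, to be read beside H1a-H1b measuring 0.75 Å in the products' complex.

The bond orders describe the same picture in another currency. Around the ring of three one finds H1a-H1b with a bond order of 0.52 at the transition state, C1-H1a with a bond order of 0.35 and C1-H1b with a bond order of 0.43. The neighbouring oxygen takes part as well, as seen in C1-O9 with a bond order of 1.29.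

Now the energies. The calculation gives an 81.3 kcal/mol reaction energy. For the way back there is a reverse barrier of 11.7 kcal/mol above the products' complex. In the forward direction the saddle point stands at a barrier above the reactant that comes to 93.0 kcal/mol. On that height, the blind forecast of 78.0 kcal/mol for the barrier was 15.0 kcal/mol too low.

What remains is how far the bonds have come at the saddle point. Bond by bond, H1a-H1b has made 52% of its change in bond order at the transition state, C1-H1a has made 61% of its change in bond order, and C1-H1b has made 54% of its change in bond order. On average the three forming and breaking bonds stand at 56% of their change in bond order. As to the look of the transition state: the blind forecast that the transition state would be late does not hold: the transition state is central.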